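Look with me at what the forecaster saw, and at nothing else: `C/[N+:3]([CH2-:1])=[CH:8]\C#N.CC(=O)N[CH:4]=[CH2:9]>>CC(=O)N[C@H:4]1[C@@H:8](C#N)[N:3](C)[CH2:1][CH2:9]1`. The step drawn here, read from left to right, is a 1,3-dipolar cycloaddition of an azomethine ylide to an alkene. Partner A is `[CH2-:1]/[N+:3](C)=[CH:8]/C#N`, which bears C1, N3 and C8, and partner B is `[CH2:9]=[CH:4]NC(C)=O`, which bears C4 and C9.

What struck the forecaster first? The forecaster reasoned that the cyano group would withdraw density from C8 and concentrate the donor character of the ylide at C1. It reasoned that the acetamido nitrogen would push density toward C9 and leave C4 as the poorer donor.

Now take the two new bonds. You can read off the drawing that C1-C9 joins two methylene carbons, and that C8-C4 joins two carbons each carrying a group. The forecaster reasoned that C1-C9 would form more readily between its two methylene carbons and should be the shorter forming bond. It expected C8-C4 between its two substituted carbons to stay noticeably longer.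

And how far along the path should the saddle point lie? The forecaster reasoned that a ylide stabilized by the cyano group and an electron-rich alkene should give a transition state resembling the separated molecules. It expected both forming bonds to be still long and the ring to be only loosely assembled. The forecaster concluded that the transition state would be early.

What about the height of the climb? The forecaster argued that C1 and C9 would both be electron-rich ends. It expected no strong charge-transfer pull from such a pairing. The forecaster concluded that the barrier should sit above that of a bare ylide adding to an unsubstituted alkene.

Now you can turn to the calculation. Along the path the bonds change in one stage. It locates an endo transition state with a single imaginary frequency of 366i cm-1. What do you find at that saddle point for the two forming bonds? The optimised structure has C8-C4 at 2.61 Å at the transition state. The forecast of 2.40 Å for C8-C4 is 0.21 Å shorter than the calculated value. Next comes C1-C9 at 2.21 Å. The forecast of 2.15 Å for C1-C9 is 0.06 Å shorter than the calculated value and counts as a hit. For comparison, the path finishes with C8-C4 at 1.61 Å at the product end of the path and C1-C9 at 1.54 Å.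

Lengths are one measure, and bond orders are another. Charges are IAO charges and bond orders are Wiberg bond orders in the IAO basis, at B3LYP-D3(BJ)/def2-SVP. So how far have the bonds come? The saddle point carries a bond order of 0.20 for C8-C4 at the transition state and a bond order of 0.37 for C1-C9. Within the two partners you meet a bond order of 1.53 for C4-C9 and a bond order of 1.35 for C1-N3. C8-C4 stands at 21% of its change in bond order, and C1-C9 stands at 36% of its change in bond order. The two forming bonds have made 28% of their change in bond order on average, and the calculation assigns a synchronicity of 0.73 at the transition state. The blind forecast that the transition state would be early holds: the saddle point is early.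

Which orbitals face each other across the partners? In the calculation you have a gap of 5.0 eV from the HOMO of partner A to the LUMO of partner B at B3LYP-D3(BJ)/def2-SVP and a gap of 4.8 eV from the HOMO of partner B to the LUMO of partner A at B3LYP-D3(BJ)/def2-SVP.

Now for the energies, and you need their convention: the level is ωB97M-V/def2-TZVP//B3LYP-D3(BJ)/def2-SVP in the gas phase and the energies are given in electronic energy, unless something else is named; a barrier is counted from the separated molecules. What does it cost to bend the partners into this shape? The electronic distortion energy of partner A at B3LYP-D3(BJ)/def2-SVP in the gas phase, 11.0 kcal/mol, is larger than that of partner B, 8.7 kcal/mol. Between the bent partners the calculation finds an electronic interaction energy of -24.2 kcal/mol between the two distorted partners at the transition state at B3LYP-D3(BJ)/def2-SVP in the gas phase. For the whole step it has a reaction energy in electronic energy between the separate, relaxed molecules of the two sides at ωB97M-V/def2-TZVP//B3LYP-D3(BJ)/def2-SVP in the gas phase that comes to -63.8 kcal/mol.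

And the climb itself? Starting from the complex, you face a 10.2 kcal/mol barrier in electronic energy above the complex of the two partners at ωB97M-V/def2-TZVP//B3LYP-D3(BJ)/def2-SVP in the gas phase. Starting from the separated molecules, you face a 1.5 kcal/mol barrier in electronic energy above the separated molecules at ωB97M-V/def2-TZVP//B3LYP-D3(BJ)/def2-SVP in the gas phase. The blind forecast of 15.0 kcal/mol for the barrier in electronic energy above the separated molecules at ωB97M-V/def2-TZVP//B3LYP-D3(BJ)/def2-SVP in the gas phase lies 13.5 kcal/mol over the calculated value.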